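Begin, all of you, with the bonds to be made and broken, and read them by the atom labels in this step: `CC(C)Oc1cc[c:8]([N:3]=[N+:7]=[N-:9])[n:2]c1>>CC(C)Oc1cc[c:8]2[n:3][n:7][n:9][n:2]2c1`. As drawn, from left to right, this step is an azide-tetrazole ring closure. What do you have to make? N2-N9 forms, joining the ring nitrogen N2 to the terminal azide nitrogen N9. What do you have to break? Nothing: the drawing marks no bond as broken. Now, what is the molecule on the left? It is a pyridine with N2 as its ring nitrogen, and the neighbouring ring carbon C8 carries the azide chain of N3, N7 and N9. You see N3 bound to C8, a positive charge drawn on N7 and a negative charge drawn on N9. An isopropoxy group sits on the ring carbon opposite C8. And the molecule on the right? It is a neutral bicycle with no formal charges drawn. A five-membered ring of one carbon and four nitrogens shares an edge with a six-membered ring of five carbons and one nitrogen. C8 and N2 are the two shared atoms, and N2 carries three ring bonds. C8-N3, drawn single on the left, gains double-bond character. The geometries come from B3LYP-D3(BJ)/def2-SVP and stay the same at both levels; electronic energies in the gas phase are used throughout; reaction energies are differences between the reactant and the product, each at its lowest located minimum. At M06-2X/def2-TZVP this step's reaction energy is -2.7 kcal/mol; at ωB97M-V/def2-TZVP it is -5.3 kcal/mol; the shift is -2.6 kcal/mol. Among the 401 steps counted for this class, the median shift is -2.4 kcal/mol, with eight of ten between -2.9 kcal/mol and -2.2 kcal/mol; among those counted, this step lies inside that span. For a further step of this class, the reaction energy at ωB97M-V/def2-TZVP is estimated as the one at M06-2X/def2-TZVP less 2.4 kcal/mol, with a margin of 0.5 kcal/mol, that span's farthest reach from its median; such a margin covers the move from one level to the other and says nothing of the error left at the second. This step by the rule: -2.7 kcal/mol less 2.4 kcal/mol comes to -5.1 kcal/mol; the calculation at ωB97M-V/def2-TZVP has -5.3 kcal/mol, 0.2 kcal/mol away, inside the margin.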